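`O=[C:2]([N:8]=[N+:9]=[N-:4])[CH2:3]CCc1ccccc1`

A: Start with the left side. The carbonyl carbon C2 carries the oxygen, the azide chain through N8, and the methylene carbon C3. Beyond C3 come two further methylene groups and then a six-membered phenyl ring. Drawn out, the reaction is `O=[C:2]([N:8]=[N+:9]=[N-:4])[CH2:3]CCc1ccccc1>>[N:4]#[N:9].O=[C:2]=[N:8][CH2:3]CCc1ccccc1`.

B: What does the azide chain look like, atom by atom?

A: N8 is bonded to C2 and to N9, and N9 is bonded to the end nitrogen N4. N9 bears a formal plus charge and N4 a formal minus charge.

B: And the right side?

A: It holds two molecules: molecular nitrogen, built from N9 and N4, and an isocyanate, in which N8 stands between C2 and C3. The oxygen stays on C2, and the phenyl end of the chain is drawn unchanged.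

B: So C3 has changed partners. Which bonds does that take?

A: C3-C2 breaks and C3-N8 forms. N8-N9 breaks as well, and that sets N9 and N4 free as a separate molecule.

B: What happens to the bonds that survive?

A: On the left N8 has a single bond to C2 and a double bond to N9; on the right it has a double bond to C2 and a single bond to C3. So C2-N8 rises to a double bond. N9-N4 rises to a triple bond.

B: Is anything drawn between the two sides?

A: Nothing is drawn there: all of these changes belong to the same step.

B: How high is the saddle point of that step?

A: Each number in a solvent rests on single points at the gas-phase geometries, in electronic energy at B3LYP-D3(BJ)/def2-SVP, and is set against the gas phase; the barrier is counted from the minimum at the reactant end of the path; up to 0.5 kcal/mol counts as about the same. The calculation finds a barrier of 36.3 kcal/mol in the gas phase for this step.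

B: That saddle point lies on the path from the acyl azide to the isocyanate and molecular nitrogen.

A: With the conductor-like model, acetonitrile lowers the barrier by 1.1 kcal/mol; toluene lowers it by 0.6 kcal/mol.

B: With SMD, acetonitrile lowers the barrier by 0.7 kcal/mol; toluene lowers it by 0.3 kcal/mol: the second counts as about the same as in the gas phase.

A: Which of the two continuum models is used, the conductor-like one or SMD, moves the barrier by no more than 0.5 kcal/mol for either solvent.

B: By charge is meant the IAO charge.

A: The labelled atoms are the carbonyl carbon C2, the methylene carbon C3 and the three azide nitrogens N8, N9 and N4; at them C3-N8 forms, C3-C2 and N8-N9 break, C2-N8 rises to a double bond and N9-N4 rises to a triple bond.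

B: At the transition state the labelled atoms bear 0.43 e less charge, signs aside, than at the reactant end of the path. Take 100 steps computed alike whose labelled atoms bear over 0.10 e less charge, signs aside, at the transition state: acetonitrile in the conductor-like model lowers the barrier in 31 of them, leaves it about the same in 36 and raises it in 33; this step is among the 31 with the lower barrier; in SMD acetonitrile lowers this step's barrier. On the same geometries the more reliable ωB97M-V/def2-TZVP gives this step a gas-phase barrier of 28.0 kcal/mol.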